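In `c1ccc([C:8]#[N+:4][N-:9][C:7](c2cccnc2)=[O:5])cc1>>c1ccc(-[c:8]2[o:5][c:7](-c3cccnc3)[n:9][n:4]2)cc1`, one bond has to be made, C8-O5, and no bond is drawn as broken. O5 is the carbonyl oxygen on C7, and C8 is the carbon triply bonded to N4. The rest of the change is a redistribution of the drawn bond orders. With the product ring taken in one Kekulé form, C8-N4 drops to a double bond, C7-O5 drops to a single bond and N9-C7 rises to a double bond. In the reactant, N4 bears a formal positive charge and N9 a formal negative charge; the product bears neither. C8 keeps its phenyl group and C7 its pyridine ring. The ring of the drawn product has five members.

The step drawn here, read from left to right, is a ring closure of an N-acyl nitrile imine to a 1,3,4-oxadiazole.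

How high does the saddle point stand above the reactant? How far does that number move from one kind of energy to the next? And what lies at the end of the path?

Barriers are counted from the reactant at its lowest located minimum; unless something else is named they are given in electronic energy, in the gas phase, at ωB97M-V/def2-TZVP//B3LYP-D3(BJ)/def2-SVP. For the saddle point of this closure, the calculation gives a 5.3 kcal/mol barrier in electronic energy above the reactant at its lowest located minimum at ωB97M-V/def2-TZVP//B3LYP-D3(BJ)/def2-SVP in the gas phase. Zero-point energy is the next term to bring in, and with it the step has a 4.8 kcal/mol barrier in electronic energy with zero-point energy above the reactant at its lowest located minimum at ωB97M-V/def2-TZVP//B3LYP-D3(BJ)/def2-SVP in the gas phase.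

The enthalpy of activation is the enthalpy difference between the saddle point and the reactant, which takes in the zero-point energy and the thermal energy of both. Here the computed value is a 4.3 kcal/mol barrier in enthalpy above the reactant at its lowest located minimum at ωB97M-V/def2-TZVP//B3LYP-D3(BJ)/def2-SVP in the gas phase.

Free energy comes next, and the same saddle point stands at a 6.0 kcal/mol barrier in free energy (harmonic, 1 atm) above the reactant at its lowest located minimum at ωB97M-V/def2-TZVP//B3LYP-D3(BJ)/def2-SVP in the gas phase. Going from electronic energy to free energy (harmonic, 1 atm) at B3LYP-D3(BJ)/def2-SVP in the gas phase moves the barrier, counted from the reactant at its lowest located minimum, by 0.7 kcal/mol, which counts as about the same. The treatment of the low modes is a further choice, and it yields a 5.6 kcal/mol barrier in free energy (low modes after Grimme, 1 atm) above the reactant at its lowest located minimum at ωB97M-V/def2-TZVP//B3LYP-D3(BJ)/def2-SVP in the gas phase. The standard state is the remaining choice. With harmonic modes, the calculation has a 6.0 kcal/mol barrier in free energy (harmonic, 1 M) above the reactant at its lowest located minimum at ωB97M-V/def2-TZVP//B3LYP-D3(BJ)/def2-SVP in the gas phase. With the low modes after Grimme, it has a 5.6 kcal/mol barrier in free energy (low modes after Grimme, 1 M) above the reactant at its lowest located minimum at ωB97M-V/def2-TZVP//B3LYP-D3(BJ)/def2-SVP in the gas phase.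

The step ends on a -40.1 kcal/mol reaction energy in electronic energy between the minima at the two ends of the path at ωB97M-V/def2-TZVP//B3LYP-D3(BJ)/def2-SVP in the gas phase. The geometry level gives a -31.7 kcal/mol reaction energy in electronic energy between the minima at the two ends of the path at B3LYP-D3(BJ)/def2-SVP in the gas phase.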